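`Fc1ccc([C:7]#[N+:9][O-:6])cc1.C/[CH:2]=[CH:1]/Cl`

C7-C2 and O6-C1 are the bonds to be made in `Fc1ccc([C:7]#[N+:9][O-:6])cc1.C/[CH:2]=[CH:1]/Cl>>C[C@@H:2]1[C:7](c2ccc(F)cc2)=[N:9][O:6][C@H:1]1Cl`, while C7-N9 and C2-C1 are the multiple bonds that lose order. The step drawn here, read from left to right, is a 1,3-dipolar cycloaddition of a nitrile oxide to an alkene. The nitrile oxide `[O-:6][N+:9]#[C:7]c1ccc(F)cc1` is a chain of three heavy atoms, C7, N9 and O6, attached through C7 to an aromatic ring. C7 is triple-bonded to N9 and bears a para-fluorophenyl group, with the fluorine standing opposite C7 across the benzene ring. N9 carries a formal positive charge, and O6, singly bonded to N9, carries a formal negative one. The alkene `C/[CH:2]=[CH:1]/Cl` has its double bond between C2 and C1. C2 bears a methyl group and one hydrogen, C1 bears a chlorine and one hydrogen, and the methyl group and the chlorine are drawn on opposite sides of the double bond. The drawn product pairs the ends in one way: C7 bonds to the methyl-bearing C2, and O6 bonds to the chlorine-bearing C1. No bond breaks outright as drawn. C7-N9 drops to a double bond, and C2-C1 drops to a single bond. O6-N9 is drawn single on both sides. At the saddle point the reacting atoms C7, N9, O6, C1 and C2 form a ring of five atoms. The product `C[C@@H:2]1[C:7](c2ccc(F)cc2)=[N:9][O:6][C@H:1]1Cl` has a new five-membered ring and no formal charges. In it C1 holds the chlorine and O6, C2 holds the methyl group and C7, and both are drawn as stereocentres. Gas phase, electronic energies, barriers from the separated molecules; the geometries come from B3LYP-D3(BJ)/def2-SVP. 10.9 kcal/mol at B3LYP-D3(BJ)/def2-SVP, 13.5 kcal/mol at B3LYP-D3(BJ)/def2-TZVP: this step's barrier moves by +2.6 kcal/mol between the two. Its class, 1,453 steps computed alike, has a median of +2.9 kcal/mol for that change, with eight of ten from +2.1 kcal/mol to +4.0 kcal/mol: this step lies inside that span. In eight of ten or more of these steps the class's median, added to the barrier at B3LYP-D3(BJ)/def2-SVP, gave the barrier at B3LYP-D3(BJ)/def2-TZVP to within 1.1 kcal/mol: on a next step of the class computed alike allow for that much. On this step itself 10.9 kcal/mol with the median added gives 13.8 kcal/mol, 0.3 kcal/mol from the 13.5 kcal/mol at B3LYP-D3(BJ)/def2-TZVP: within that allowance.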